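The forecaster thought of a ring on seeing the structures. They are these: `CS[C:7](=[S:3])[O:5][CH2:4][CH2:6]c1cccc(Cl)c1>>CS[C:7]([SH:3])=[O:5].Clc1cccc([CH:6]=[CH2:4])c1`. As drawn, from left to right, this step is a Chugaev elimination. On the drawing, H6-C6 breaks, H6-S3 forms and C4-O5 breaks. C6-C4 rises to a double bond, C7-S3 drops to a single bond and O5-C7 rises to a double bond. C6 bears a phenyl ring with a chlorine in the meta position, and C7 also carries a sulfur with a methyl group.

What barrier should such a step have? The forecaster pictured S3 taking H6 from C6 as C4-O5 broke, in a single cyclic motion. It reasoned that the aryl group on C6 would stabilise the developing double bond by conjugation, and that this would lower the barrier relative to a plain alkyl case. The meta chlorine was thought to acidify H6 slightly and to help the hydrogen transfer a little. From these effects the forecaster judged a definite figure for the barrier.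

What should the changing bonds look like at the transition state? The forecaster expected C4-O5 to be clearly stretched past its single-bond length. It expected H6-S3 to stand somewhat beyond its final length. It guessed a definite value for each of the two.

And how far along the path should the transition state lie? The forecaster reasoned that partly made and partly broken bonds and products of similar energy to the reactants would give a central transition state.

Now the energies. The setting, unless another is named: electronic energy, ωB97M-V/def2-TZVP//B3LYP-D3(BJ)/def2-SVP, the gas phase, with a barrier measured from the minimum at the reactant end of the path. The step as a whole comes with a 5.2 kcal/mol reaction energy between the minima at the two ends of the path, in electronic energy at ωB97M-V/def2-TZVP//B3LYP-D3(BJ)/def2-SVP in the gas phase. At this level and between these minima, the step is more uphill than the forecaster's guess of similar energies suggested. The saddle point on this path carries a single imaginary frequency of 725i cm-1. The climb to it comes out as a 43.6 kcal/mol barrier above the minimum at the reactant end of the path, in electronic energy at ωB97M-V/def2-TZVP//B3LYP-D3(BJ)/def2-SVP in the gas phase. The blind forecast of 35.0 kcal/mol for the barrier in electronic energy above the minimum at the reactant end of the path at ωB97M-V/def2-TZVP//B3LYP-D3(BJ)/def2-SVP in the gas phase came out 8.6 kcal/mol too low.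

Where do the atoms stand at that point? The reacting atoms form a ring of six atoms: S3, C7, O5, C4, C6 and H6. Within it the calculation has an angle H6-C6-C4-O5 of -9° at the transition state. For the carbon-oxygen bond, the optimised structures have C4-O5 measuring 1.44 Å at the reactant end of the path, then C4-O5 measuring 1.99 Å at the transition state. The forecast of 1.95 Å for C4-O5 came out 0.04 Å too short, which counts as a hit.

The sulfur side of the ring comes next. Here the computed structures have H6-S3 measuring 1.35 Å at the product end of the path and H6-S3 measuring 1.76 Å at the transition state. The forecast of 1.65 Å for H6-S3 came out 0.11 Å too short. On the carbon side of H6, the path has H6-C6 measuring 1.10 Å at the reactant end of the path, then H6-C6 measuring 1.27 Å at the transition state.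

That leaves the electrons. The charges are IAO charges and the bond orders are of Wiberg's kind, in the IAO basis, at B3LYP-D3(BJ)/def2-SVP. With that settled, how far has each bond come? The saddle point has a bond order of 0.36 for H6-S3 at the transition state, a bond order of 0.53 for H6-C6 and a bond order of 0.37 for C4-O5. Elsewhere in the ring it shows a bond order of 1.31 for C6-C4, a bond order of 1.48 for O5-C7 and a bond order of 1.31 for C7-S3. The oxygen O5 carries -0.30 e on O5 at the reactant end of the path, then -0.41 e on O5 at the transition state. The sulfur S3 carries -0.20 e on S3 at the reactant end of the path, then -0.16 e on S3 at the transition state.

Progress along each bond can now be stated. C4-O5 has covered 59% of the way to its product bond order, and H6-C6 has covered 43% of the way to its product bond order. H6-S3 has covered 37% of the way to its product bond order. On average the three forming and breaking bonds stand at 46% of their change in bond order. The blind forecast that the transition state would be central holds: the saddle point is central.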